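Start with the groups on the drawing: `N#CC[CH:4]=[CH2:1].O=[N+]([O-])c1cccc([C:8](=[O:10])[O:2][OH:7])c1>>N#CC[C@H:4]1[CH2:1][O:7]1.O=[N+]([O-])c1cccc([C:8]([OH:10])=[O:2])c1`.

As drawn, from left to right, this step is an epoxidation of an alkene by a peracid (the Prilezhaev reaction).

Alkene partner, `[CH2:1]=[CH:4]CC#N`: the double bond runs between C1 and C4. C1 is a terminal methylene end with two hydrogens and no substituent. C4 has one hydrogen and a methylene group, and that methylene carries the cyano group. The cyano carbon stands two bonds from C4.

Peracid partner, `[O:10]=[C:8]([O:2][OH:7])c1cccc([N+](=O)[O-])c1`: C8 is the carbonyl carbon, double-bonded to O10 and single-bonded to O2 and to a carbon of a benzene ring. O2 links on to O7, and O7 carries H7, so the chain reads C8, O2, O7, H7. The ring has a nitro group meta to the carbon bearing C8, drawn with a formal plus on nitrogen and a formal minus on one oxygen. The cyano group, the nitro group and the ring carbons are all outside the set of atoms whose bonds change.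

Now the changes. Three bonds form, two break and three change order, all in the same step. O7 is the centre of it: the O7-O2 bond breaks, the O7-H7 bond breaks, and C1-O7 and C4-O7 form. C1-C4 drops to a single bond. On the acid side, H7-O10 forms, C8-O10 drops to a single bond and O2-C8 rises to a double bond.

What is new in `N#CC[C@H:4]1[CH2:1][O:7]1` is a three-membered ring of C1, C4 and O7, with the cyano-bearing methylene group on C4. In `[O:2]=[C:8]([OH:10])c1cccc([N+](=O)[O-])c1`, C8 is now a carboxylic acid carbon, with O2 as its carbonyl oxygen and O10 as its hydroxyl oxygen carrying H7.

In this class two molecules meet at the saddle point; level, geometries and harmonic frequencies: B3LYP-D3(BJ)/def2-SVP; ideal gases, 298.15 K, 1 atm each; barriers count from the separated molecules.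

Added here are the changes in zero-point energy and thermal enthalpy and the entropy term, which is minus the temperature times the change in entropy.

In electronic energy 13.5 kcal/mol, in free energy 24.2 kcal/mol: this reaction's correction comes to +10.7 kcal/mol.

Two molecules become one unit at the saddle point, so free motion turns into vibration: the entropy term alone comes to +11.0 kcal/mol.

In the 177 reactions counted for this class the median correction is +10.8 kcal/mol, four in five from +10.2 kcal/mol to +11.8 kcal/mol; here it lies inside that range.

What to try on a further reaction of the class: add 10.8 kcal/mol, allow a margin of 1.0 kcal/mol; at least four cases in five stayed inside that.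

For this reaction the sum is 24.3 kcal/mol, the computed barrier 24.2 kcal/mol: a gap of 0.1 kcal/mol, inside the margin.

How often such an estimate holds was counted on some computed cases of the class; for further cases it may hold less often.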